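`[CH:7]#[N+:5][CH2-:2].c1ccc(CC[C:8]#[CH:1])cc1>>c1ccc(CC[C:8]2=[CH:1][CH2:2][N:5]=[CH:7]2)cc1`

`[CH:7]#[N+:5][CH2-:2].CC(C)OC[C:8]#[CH:1]>>CC(C)OC[C:8]1=[CH:1][CH2:2][N:5]=[CH:7]1`

The two reactions shown share their class: either one, taken from left to right as drawn, is a 1,3-dipolar cycloaddition of a nitrile ylide to an alkyne.

Both the benzyl member and the isopropoxy member start from the same nitrile ylide, in which C7 is a terminal carbon triply bonded to N5, and N5 is singly bonded to C2, a methylene carbon. N5 bears the positive formal charge and C2 the negative one. The second molecule on the left-hand side of each reaction is a terminal alkyne, with C1 as its end carbon, bearing hydrogen, and C8 as its inner carbon. The right-hand side of each reaction is one molecule, a five-membered ring of four carbons and one nitrogen, and it carries no formal charges. Two bonds form in both reactions: C7-C8 and C2-C1. No bond between two atoms is gone, but two triple bonds are now double bonds: C8-C1, and the carbon-nitrogen bond of the ylide. The one group that changes is the substituent on a methylene carbon attached to C8: a benzyl group in the benzyl member, an isopropoxy group in the isopropoxy member. On both sides that group stands one methylene away from C8, an atom whose bonds change, on the alkyne at the left and on the ring at the right.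

For both members the reaction energy is taken between the separate, relaxed molecules of the two sides, right-hand side less left-hand side; two reaction energies within 1.0 kcal/mol of each other are too close to call; otherwise the more negative one is named as the lower; neither the level nor the medium changes: each number is a reaction energy at B3LYP-D3(BJ)/def2-SVP in the gas phase; structures are not part of the comparison: reactants and products are those of B3LYP-D3(BJ)/def2-SVP, and so are the harmonic frequencies; the conditions behind a free energy are an ideal gas at 1 atm for each molecule, and 298.15 K; two molecules end as one in both reactions: translation and rotation are given up for vibration, a loss of entropy that the free energy counts and the electronic energy does not. In electronic energy the reaction energy of the benzyl member is -92.8 kcal/mol and that of the isopropoxy member -93.9 kcal/mol, so that the isopropoxy member lies 1.1 kcal/mol lower. The benzyl member's reaction energy in free energy amounts to -73.6 kcal/mol, the isopropoxy member's to -75.0 kcal/mol: the isopropoxy member is lower in reaction energy by 1.4 kcal/mol. On paper, the isopropoxy member's reaction forwards and the benzyl member's backwards add up to an exchange, whose energy is the isopropoxy member's reaction energy less the benzyl member's. As the kind of energy changes, the benzyl member's reaction energy shifts by +19.2 kcal/mol, the isopropoxy member's by +18.9 kcal/mol: the difference goes from -1.1 kcal/mol to -1.4 kcal/mol, a change of 0.3 kcal/mol. For 330 counted pairs from 305 reactions of the class, the median shift of a reaction energy is 19.2 kcal/mol in size, the median change of a difference 0.4 kcal/mol; eight in ten differences change by 0.8 kcal/mol or less; for the 193 pairs that can be ranked in electronic energy, the ranking in free energy is the same in 169, reversed in none and too close to call in 24; this pair was itself counted for the class. If a further pair from the class is to be judged, take the difference in free energy to be its value in electronic energy: within 0.8 kcal/mol of that value eight times out of ten; the lower member stays the lower in 169 of 193 pairs that can be ranked; single reaction energies are shifted at least twice as much, 19.2 kcal/mol against 0.4 kcal/mol in the median; what is measured is the change of the kind of energy, not the error of the harmonic treatment. Held against that rule, this pair's difference changes by 0.3 kcal/mol, within the rule's 0.8 kcal/mol; and the isopropoxy member keeps the lower reaction energy from electronic energy to free energy.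

How often such an estimate holds was counted on some computed cases of the class; for further cases it may hold less often.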